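Start with what you can read off the drawing. Here is the acetyl member as a reaction: `C/[N+:8]([CH2-:4])=[CH:1]\[C:3](C)=O.CCO[C:2]#[CH:9]>>CCO[C:2]1=[CH:9][C@@H:1]([C:3](C)=O)[N:8](C)[CH2:4]1`. C1 carries the acetyl group, N8 carries a methyl group and a formal positive charge, and C4 is a methylene end with a formal negative charge. The alkyne `[CH:9]#[C:2]OCC` has its ethoxy group on C2 and a hydrogen on C9. The vinyl member starts from `C=C/[CH:1]=[N+:8](/[CH2-:4])C` and meets the same alkyne. What has changed? Only the group on C1, and C1 is itself a reacting atom: C1-C9 forms. C4-C2 forms as well, and that closes the ring.

What would you expect from the structures alone? The forecaster reasoned that the ethoxy group would make the alkyne electron-rich. It expected the productive pairing to be between the filled orbital of the alkyne and the empty orbital of the other partner. An acetyl group on C1 was thought to pull that empty orbital down sharply, and a vinyl group should do so much less. The forecaster judged that this gain would outweigh the distortion cost of the acetyl group. The forecaster concluded that the acetyl member would have the lower barrier, by a moderate margin.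

Before any energy, one convention: unless the sentence names something else, read every energy as electronic energy at ωB97M-V/def2-TZVP on geometries from B3LYP-D3(BJ)/def2-SVP in the gas phase and every barrier as measured from the separated molecules. The order of the two barriers: the blind forecast that the acetyl member would have the lower barrier does not hold: the barrier in electronic energy above the separated molecules at ωB97M-V/def2-TZVP//B3LYP-D3(BJ)/def2-SVP in the gas phase for the acetyl member, 4.3 kcal/mol, is higher than that for the vinyl member, -0.3 kcal/mol. On the size of the gap, the blind forecast of 3.0 kcal/mol for the gap by which the acetyl member would lie below the other, both barriers taken in electronic energy above the separated molecules at ωB97M-V/def2-TZVP//B3LYP-D3(BJ)/def2-SVP in the gas phase, came out 7.6 kcal/mol too large. From one member to the other, the barrier in electronic energy above the separated molecules at ωB97M-V/def2-TZVP//B3LYP-D3(BJ)/def2-SVP in the gas phase of the acetyl member lies 4.6 kcal/mol above that of the vinyl member. Set beside that, the barrier in electronic energy above the separated molecules at B3LYP-D3(BJ)/def2-SVP in the gas phase for the vinyl member, -1.8 kcal/mol, is lower than that for the acetyl member, 1.6 kcal/mol.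

Now turn to the two transition states and take the bonds one at a time. One word on terms: by bond order is meant the Wiberg bond order in the IAO basis, by charge the IAO charge, at B3LYP-D3(BJ)/def2-SVP. Where should you look? Start at C1, where the group was changed, and the bond to ask about is C1-C9. The two members are about the same in the share of its change in bond order that C1-C9 has made, the charge on C9 and the charge on C2, all at the transition state. As for the place on the path, the transition state is early in both members. What about the other new bond, at the methylene end? The share of its change in bond order that C4-C2 has made at the transition state of the vinyl member, 20%, is smaller than that at the transition state of the acetyl member, 26%. And where does the step end? The reaction energy in electronic energy between the separate, relaxed molecules of the two sides at ωB97M-V/def2-TZVP//B3LYP-D3(BJ)/def2-SVP in the gas phase for the acetyl member, -86.1 kcal/mol, is higher than that for the vinyl member, -94.0 kcal/mol.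

That leaves the charges on the two ends of the partner that carries the changed group. At the carbon bearing that group, the charge on C1 at the transition state of the vinyl member, -0.12 e, is more positive than that at the transition state of the acetyl member, -0.18 e. At the methylene end, the charge on C4 at the transition state of the acetyl member, -0.22 e, is more positive than that at the transition state of the vinyl member, -0.28 e. Does the charge on C4 at the transition state go along with the barrier here?

In this pair the lower barrier in electronic energy above the separated molecules at ωB97M-V/def2-TZVP//B3LYP-D3(BJ)/def2-SVP in the gas phase goes with the more negative charge on C4 at the transition state.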